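How do I read `C[N-:8][N+:7]#[C:9]C(F)(F)F.Clc1ccccc1C[C:4]#[CH:6]>>C[n:8]1[n:7][c:9](C(F)(F)F)[c:4](Cc2ccccc2Cl)[cH:6]1`, and how far can I trust a single barrier for it?

Begin with the groups on the reacting atoms. In `C[N-:8][N+:7]#[C:9]C(F)(F)F` a chain of three atoms runs N8, N7, C9. N8 carries a methyl group and the formal negative charge, N7 carries the formal positive charge, and C9, joined to N7 by a triple bond, carries a trifluoromethyl group. In `Clc1ccccc1C[C:4]#[CH:6]` the two reacting atoms are the alkyne carbons. C6 is the terminal carbon and bears a hydrogen, while C4 bears a methylene group that links it to a benzene ring. That ring has a chlorine on the carbon next to the one holding the methylene group.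

As drawn, from left to right, this step is a 1,3-dipolar cycloaddition of a nitrile imine to an alkyne.

Two bonds form, C9-C4 and N8-C6. Look at how the ends pair up: the carbon with the trifluoromethyl group meets the carbon with the methylene group, and the nitrogen with the methyl group meets the carbon with the hydrogen. In `C[n:8]1[n:7][c:9](C(F)(F)F)[c:4](Cc2ccccc2Cl)[cH:6]1` these two new bonds close a five-membered ring with no formal charges left on it. The bonds C9-N7 and C4-C6, each drawn triple in its reactant, are now bonds of that ring, and N7 bears nothing beyond its two ring neighbours.

Barriers from the separated molecules, in electronic energy, in the gas phase, on geometries optimised at B3LYP-D3(BJ)/def2-SVP.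

-2.1 kcal/mol: by so much this step's barrier moves from M06-2X/def2-TZVP, 11.3 kcal/mol, to ωB97M-V/def2-TZVP, 9.2 kcal/mol.

For that change the class's median is -1.5 kcal/mol over 112 steps computed alike; eight of ten lie between -2.1 kcal/mol and -1.1 kcal/mol; this step lies at the lower edge of that span.

For a next step of this class computed alike, add the class's median to its barrier at M06-2X/def2-TZVP and allow 0.6 kcal/mol either way for the barrier at ωB97M-V/def2-TZVP: the sum lay that near in eight of ten or more of the steps counted.

Taken as it is, this step's barrier at M06-2X/def2-TZVP misses the one at ωB97M-V/def2-TZVP by 2.1 kcal/mol; adding the median gives 9.8 kcal/mol and leaves 0.6 kcal/mol: within the allowance.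

The 112 steps counted do not include this step.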